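In `CC/[C:8]([C:3](=[OH+])[CH:4]=[CH2:9])=[CH:2]\C>>CC[C:8]1=[C:3](O)[CH+:4][CH2:9][C@H:2]1C` the bond to be made is C9-C2, and no bond breaks outright. C9-C4 drops to a single bond, and C8-C2 drops to a single bond. As drawn, from left to right, this step is a Nazarov cyclisation.

The reactant, `[CH2:9]=[CH:4][C:3](=[OH+])/[C:8](=[CH:2]/C)CC`, is a protonated ketone. Its carbonyl carbon, C3, is double-bonded to an oxygen that bears a hydrogen and, as drawn, the formal positive charge. C3 is also joined by single bonds to C4 and C8, and each of these two neighbours begins an arm with a carbon-carbon double bond. One arm runs from C4 to C9 and is an unsubstituted vinyl group: C4 carries one hydrogen, and C9 is a methylene end with two hydrogens and no other group. The other arm runs from C8 to C2 and is substituted at both of its carbons. C8 bears an ethyl group, and C2 bears a methyl group and one hydrogen. The atoms that have to meet are the two outer ends of these arms, C9 and C2. The new bond therefore joins a bare methylene end to a carbon with a methyl group on it, and the ethyl group stands on the neighbouring atom, C8.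

The product, `CC[C:8]1=[C:3](O)[CH+:4][CH2:9][C@H:2]1C`, is a five-membered carbocycle whose ring runs from C2 through C8, C3, C4 and C9 and back to C2. C8 still bears its ethyl group and is now drawn with a double bond to C3. C3 carries a hydroxyl group, whose oxygen is neutral and singly bonded to the ring. The formal positive charge is drawn on C4, which keeps its one hydrogen, and a single bond joins C3 and C4 in both drawings. C9 has become a ring methylene. C2 is a ring carbon with its methyl group and its hydrogen, drawn as a stereocentre of one defined configuration. One molecule reacts within itself here: reactant and product are isomeric cations, with the same atoms and each with a single positive charge.

A bond's progress is the share made of its change in Wiberg bond order from end to end of the path; the energies, electronic, in the gas phase, at B3LYP-D3(BJ)/def2-SVP, count from the minimum at the reactant end of the path. 14.5 kcal/mol is the barrier, -7.8 kcal/mol the reaction energy. The saddle point in numbers: C9-C2 2.13 Å (bond order 0.42). 40%: so far the forming bond has come at the saddle point; over 134 steps of the class, computed alike, the median is 40%, and the middle eight tenths run from 33% to 50%: this step lies inside that span. These steps split at their median reaction energy, -5.8 kcal/mol: the half with the lower reaction energies has its saddle points at a median of 36%, the other half at 46%: in this class the bonds have come less far at the saddle points of the steps with the lower reaction energies; this step is of the half with the lower reaction energies. Beside two other classes computed alike, from the most downhill on, each with its median reaction energy and the median of how far the bonds have come at its saddle points: 143 steps of the kind a reduction of a carbonyl group by a borane (hydride from boron to carbon): -41.0 kcal/mol, 31%; 68 steps of the kind a [2+2] cycloaddition of two ketenes to a cyclobutane-1,3-dione: -27.8 kcal/mol, 39%; this step's own class, 134 steps: -5.8 kcal/mol, 40%. In this step's class the bonds have come within 10 points of the class's median in eight of ten or more of the steps: so much to allow for on a next step of the class; less far the lower that next step's reaction energy.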